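As drawn, a methyl group sits on one reacting carbon of the ring and the oxygen of a methyl carbonate group sits on one reacting carbon of the alkene: `C[c:10]1[n:7][cH:11][cH:4][n:1][n:9]1.COC(=O)O[CH:8]=[CH2:6]>>COC(=O)O[C@@H:8]1[C@:10]2(C)[N:7]=[CH:11][C@@H:4]([N:1]=[N:9]2)[CH2:6]1`. The step drawn here, read from left to right, is a Diels-Alder reaction of an azine with an alkene. The azine `C[c:10]1[n:7][cH:11][cH:4][n:1][n:9]1` is a methyl triazine, a six-membered ring of three nitrogens and three carbons, traced in the order C10, N7, C11, C4, N1, N9. Its reacting atoms are C10 and C4, which stand opposite each other across the ring. C10 carries the methyl group and lies between N7 and N9. C4 carries a hydrogen, and its ring neighbours are N1 and C11. C11 also bears a hydrogen, and N1 is bonded directly to N9. The alkene `[CH2:6]=[CH:8]OC(=O)OC` is methyl vinyl carbonate. Its C8 bears a hydrogen and the carbonate oxygen, and its C6 is a methylene end with two hydrogens. The carbonate group itself has no bond that changes. Two bonds form: C10-C8 joins the methyl-bearing ring carbon to the oxygen-bearing alkene carbon, and C4-C6 joins the other reacting ring carbon to the methylene end. Within the ring, C10-N9, N1-C4, C10-N7 and C11-C4 each drops to a single bond, while N9-N1 and N7-C11 each rises to a double bond. C8-C6 drops to a single bond. The product `COC(=O)O[C@H:8]1[CH2:6][C@H:4]2[CH:11]=[N:7][C@:10]1(C)[N:9]=[N:1]2` is bicyclic: C10 and C4 are its bridgeheads, joined by three two-atom bridges, one with a nitrogen-nitrogen double bond, one with a carbon-nitrogen double bond and one of two saturated carbons. Counted from the separated molecules: electronic energies, gas phase, geometries from B3LYP-D3(BJ)/def2-SVP throughout. Between M06-2X/def2-TZVP and ωB97M-V/def2-TZVP this step's barrier moves by +0.3 kcal/mol: from 23.5 kcal/mol to 23.8 kcal/mol. The class's own record, 221 steps computed alike: a median move of +0.3 kcal/mol, eight of ten from -0.1 kcal/mol to +0.6 kcal/mol: this step lies inside that span. The class's median move, +0.3 kcal/mol, is small: what counts on a next step of this class computed alike is the allowance: the barrier at M06-2X/def2-TZVP with the median added came within 0.4 kcal/mol of the barrier at ωB97M-V/def2-TZVP in eight of ten or more of these steps. On this step itself 23.5 kcal/mol with the median added gives 23.8 kcal/mol, 0.0 kcal/mol from the 23.8 kcal/mol at ωB97M-V/def2-TZVP: within that allowance.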